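Right, I start at the reactant end, with the two partners as drawn and nothing else. The reaction is `COC(=O)[N:7]=[N+:1]=[N-:6].CCOC[C:2]#[CH:3]>>CCOC[c:2]1[n:6][n:1][n:7](C(=O)OC)[cH:3]1`. As drawn, from left to right, this step is a 1,3-dipolar cycloaddition of an azide to an alkyne.

The azide is `COC(=O)[N:7]=[N+:1]=[N-:6]`. Its three nitrogens form a chain. N7 carries the ester group, N1 stands in the middle of the chain with the formal plus charge, and N6 is the end atom with the formal minus charge. The alkyne is `[CH:3]#[C:2]COCC`. C3 is the end carbon and bears a hydrogen. C2 bears the ethoxymethyl group. That settles the partners.

The product is `CCOC[c:2]1[cH:3][n:7](C(=O)OC)[n:1][n:6]1`. Its ring has five members, three nitrogens and two carbons. I read the labels there. N7 is bonded to C3, and N6 is bonded to C2. So two bonds form: N7-C3 and N6-C2. The ester group stays on N7, the ethoxymethyl group stays on C2, and C3 keeps its hydrogen. No bond breaks as drawn. C3-C2 is drawn triple in the alkyne and stands in the ring of the product. N1-N6 is drawn double in the azide and stands in that ring too. I commit to this reading of the structures.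

What stays open is the energy along the way and the state of the two new bonds at points on it. I need the convention for those numbers. What follows is electronic energy at B3LYP-D3(BJ)/def2-SVP in the gas phase, with each barrier counted from the complex of the two partners, wherever nothing else is named. The bond orders are of Wiberg's kind, in the IAO basis and the charges are IAO charges.

I watch two pairs of atoms: N7 with C3, and N6 with C2. In the calculation, 3% of the way along the stretch of the path in which the bonds change, the electronic energy at B3LYP-D3(BJ)/def2-SVP in the gas phase lies 16.8 kcal/mol above the complex of the two partners; N7-C3 measures 2.44 Å (bond order 0.08), N6-C2 measures 2.57 Å (0.07).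

Where does the transition state lie? On the computed path, the transition state comes at 33% of the stretch of the path in which the bonds change. And how far have the bond changes come at the transition state? Judged by how far the bond changes have come at the transition state, 23% on average (under 40% early, over 60% late), the transition state is early; the per cent of the stretch says where it lies on the way, which is another measure. How high is the barrier? The calculation finds a barrier of 21.7 kcal/mol at B3LYP-D3(BJ)/def2-SVP in the gas phase, in electronic energy, above the complex of the two partners, beside a barrier of 25.7 kcal/mol at ωB97M-V/def2-TZVP//B3LYP-D3(BJ)/def2-SVP in the gas phase, in electronic energy, above the complex of the two partners. As computed, the path has a single stage.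

What do N7-C3 and N6-C2 look like further along? By the calculation, 77% of the way along the stretch of the path in which the bonds change, the electronic energy at B3LYP-D3(BJ)/def2-SVP in the gas phase lies 9.1 kcal/mol below the complex of the two partners; N7-C3 measures 1.76 Å (bond order 0.85), N6-C2 measures 1.59 Å (0.97). Now, from the point at 77% of that stretch the energy has 50.3 kcal/mol yet to fall to the minimum at the product end of the path. The calculation gives a reaction energy of -59.4 kcal/mol at B3LYP-D3(BJ)/def2-SVP in the gas phase, in electronic energy, between the minima at the two ends of the path.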